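`C/[N:8]=[N+:5](\C)[N-:7]C(=O)C(F)(F)F.C1CC1[CH:4]=[CH2:2]>>C[N:8]1[N:5](C)[N:7](C(=O)C(F)(F)F)[CH2:2][C@H:4]1C1CC1`

`C/[N:8]=[N+:5](\C)[N-:7]C(=O)C(F)(F)F.C[Se][CH:4]=[CH2:2]>>C[Se][C@H:4]1[N:8](C)[N:5](C)[N:7](C(=O)C(F)(F)F)[CH2:2]1`

As drawn, from left to right, either reaction is a 1,3-dipolar cycloaddition of an azimine to an alkene.

The single change between the two structures is the group on C4 of the alkene: a cyclopropyl group in the cyclopropyl member, a methylseleno group in the methylseleno member. The cyclopropyl group is a ring of three carbons, tied on through one of them. The methylseleno group is a selenium atom carrying a methyl group, tied on through the selenium. Everything else is shared. The other partner in both is the same azimine, a chain of three nitrogens: N8, N5 and N7. N8 carries a methyl group and is double-bonded to N5. N5 carries a methyl group and the positive charge. N7 carries the negative charge and a trifluoroacetyl group. In each alkene, C2 is the bare methylene end, and C4 holds the changed group and one hydrogen. In both members, N8-C4 forms and N7-C2 forms. N8-N5 drops to a single bond, and C4-C2 drops to a single bond. The changed group sits directly on C4, an atom that gains a bond, and C2 lies next to it. Each product is a neutral five-membered ring of three nitrogens and two carbons, with single bonds throughout the ring. The ring runs N8, N5, N7, C2, C4 and back to N8. The cyclopropyl member's product keeps the cyclopropyl group on C4, and the methylseleno member's product keeps the methylseleno group there, with the trifluoroacetyl group on N7 and a methyl group on each of N8 and N5.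

No structure is optimised anew in the solvent model: the geometries are the gas-phase ones; electronic energy and the level B3LYP-D3(BJ)/def2-SVP apply to every barrier here; no lower barrier is named where the two lie within 1.0 kcal/mol; both members' barriers are counted from the separated molecules. Each member's transition state is the endo one; the exo paths are not compared here.

The cyclopropyl member's barrier stands at 4.1 kcal/mol and the methylseleno member's at 4.6 kcal/mol in the gas phase: 0.5 kcal/mol apart, and so too close to call.

In a conductor-like polarizable continuum model of acetonitrile one finds a barrier of 9.6 kcal/mol for the cyclopropyl member and of 11.1 kcal/mol for the methylseleno member; the cyclopropyl member's is the lower by 1.5 kcal/mol.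

Set against the gas phase, the conductor-like model of acetonitrile moves the cyclopropyl member's barrier by +5.5 kcal/mol and the methylseleno member's by +6.5 kcal/mol; the gap, the methylseleno member's barrier less the cyclopropyl member's, goes from +0.5 kcal/mol to +1.5 kcal/mol: a move of 1.0 kcal/mol.

Over 133 counted pairs, made of 124 reactions of this class, barriers move by 4.8 kcal/mol in the median, gaps by 1.0 kcal/mol, each taken without its sign; in eight of ten pairs the gap moves by 1.9 kcal/mol at most; where the gap is called in the gas phase, in 78 pairs, the order holds in the conductor-like model of acetonitrile in 51, turns in 3 and is too close to call in 24; the class's count takes in this pair too.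

Should a further pair of this class come up, the estimate of the gap in the conductor-like model of acetonitrile is the gap in the gas phase, to within 1.9 kcal/mol in eight cases of ten; the barriers themselves move at least twice as far: 4.8 kcal/mol in the median against 1.0 kcal/mol; these numbers are on the change of medium alone, not on how true the continuum model is.

With 1.0 kcal/mol, the move of this pair's gap lies within the allowance of 1.9 kcal/mol; too close to call in the gas phase, the pair's order is called in the conductor-like model of acetonitrile: the cyclopropyl member has the lower barrier.

How often such an estimate holds was counted on some computed cases of the class; for further cases it may hold less often.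

On the same geometries the more reliable ωB97M-V/def2-TZVP gives gas-phase barriers of 13.0 kcal/mol for the cyclopropyl member and 13.8 kcal/mol for the methylseleno member.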